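The bonds that have to be made and broken are named by the labelled reaction `CC[S:5]C.CC(C)[C:7](=[O:1])[O:9][OH:3]>>CC[S@:5](C)=[O:3].CC(C)[C:7]([OH:1])=[O:9]`: S5-O3 and H3-O1 form, O3-H3 and O3-O9 break. As drawn, from left to right, this step is an oxidation of a sulfide or thiophene at sulfur by a peracid.

The sulfide on the left, `CC[S:5]C`, is ethyl methyl sulfide. Its sulfur atom S5 carries one ethyl group and one methyl group, and it is joined to no oxygen atom as drawn. The peracid, `CC(C)[C:7](=[O:1])[O:9][OH:3]`, holds the reacting atoms in an open chain: C7 is joined to O9 by a single bond, O9 is joined to O3 by a single bond, and O3 carries H3. C7 also bears O1 through a double bond, and its remaining bond goes to an isopropyl group. All species in the reaction are drawn neutral, and none of them contains a ring. The ethyl, methyl and isopropyl groups keep all their bonds between the two sides.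

Three of the changes meet at O3. On the left this oxygen is bonded to O9 and H3; on the right its one partner is S5. The hydrogen H3 ends on O1, the oxygen that carried the double bond to C7 in the peracid. New on the right are the sulfoxide `CC[S@:5](C)=[O:3]`, in which S5 is drawn with a double bond to O3 and a defined configuration, and the carboxylic acid `CC(C)[C:7]([OH:1])=[O:9]`. In the acid, C7-O1 drops to a single bond, O1 bears the former H3 as a hydroxyl group, and O9-C7 rises to a double bond.

Barriers from the separated molecules, in electronic energy, in the gas phase, on geometries optimised at B3LYP-D3(BJ)/def2-SVP. Between B3LYP-D3(BJ)/def2-SVP and B3LYP-D3(BJ)/def2-TZVP this step's barrier moves by +0.6 kcal/mol: from 3.7 kcal/mol to 4.3 kcal/mol. Of its class 68 steps are computed alike: for them that move has a median of +0.6 kcal/mol, and eight of ten lie between -0.5 kcal/mol and +2.1 kcal/mol: this step lies inside that span. Add the class's median to a barrier at B3LYP-D3(BJ)/def2-SVP: in eight of ten or more of these steps the sum lay within 1.5 kcal/mol of the barrier at B3LYP-D3(BJ)/def2-TZVP; on a next step of the class allow for as much. On this step itself 3.7 kcal/mol with the median added gives 4.3 kcal/mol, 0.0 kcal/mol from the 4.3 kcal/mol at B3LYP-D3(BJ)/def2-TZVP: within that allowance; with nothing added the two barriers lie 0.6 kcal/mol apart; this step is itself among the 68 steps counted.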